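`Clc1ccc([CH:8]=[N+:1]=[N-:6])cc1.C/[CH:3]=[CH:7]/C=O`

As a bench chemist I start with the ring of five reacting atoms at the saddle point, C8, N1, N6, C3 and C7, all of them taken from this reaction: `Clc1ccc([CH:8]=[N+:1]=[N-:6])cc1.C/[CH:3]=[CH:7]/C=O>>C[C@H:3]1[N:6]=[N:1][C@H:8](c2ccc(Cl)cc2)[C@@H:7]1C=O`. On the left, C8 carries the chlorophenyl ring and a hydrogen, and it is joined to N1, which is joined to the terminal nitrogen N6. In the partner, C3 carries the methyl group and C7 carries the aldehyde group. Reading across the arrow, C8-C7 forms and N6-C3 forms, while C8-N1 drops to a single bond and C7-C3 drops to a single bond. The product is a five-membered ring holding both nitrogens, with the three substituents still on their original carbons. The step drawn here, read from left to right, is a 1,3-dipolar cycloaddition of a diazo compound to an alkene.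

The saddle point and the minima on both sides were optimised at B3LYP-D3(BJ)/def2-SVP, and the saddle point has the aldehyde group s-trans. Every other level here is a single point on those structures. Two things are open for a chemist who wants to plan around this step. How high is the barrier? And how far does its value differ from one level to the next?

Unless something else is named, barriers are counted from the separated molecules and given in electronic energy, in the gas phase, at B3LYP-D3(BJ)/def2-SVP. For the geometry's own level, the calculation finds a barrier that comes to 10.6 kcal/mol in electronic energy above the separated molecules at B3LYP-D3(BJ)/def2-SVP in the gas phase. Across the whole step it gives a reaction energy of -24.2 kcal/mol in electronic energy between the separate, relaxed molecules of the two sides at B3LYP-D3(BJ)/def2-SVP in the gas phase.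

Now swap the functional while the basis set stays as it was. The first alternative gives a barrier that comes to 9.9 kcal/mol in electronic energy above the separated molecules at PBE0-D3(BJ)/def2-SVP//B3LYP-D3(BJ)/def2-SVP in the gas phase. For the whole step, that level has a reaction energy of -32.3 kcal/mol in electronic energy between the separate, relaxed molecules of the two sides at PBE0-D3(BJ)/def2-SVP//B3LYP-D3(BJ)/def2-SVP in the gas phase. Set against the starting level, in electronic energy in the gas phase, the change from B3LYP-D3(BJ)/def2-SVP to PBE0-D3(BJ)/def2-SVP//B3LYP-D3(BJ)/def2-SVP moves the barrier, counted from the separated molecules, by 0.7 kcal/mol: the two values count as about the same.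

A third functional, on that same basis set, is the next one to try. Here the calculation arrives at a barrier that comes to 13.9 kcal/mol in electronic energy above the separated molecules at ωB97X-D/def2-SVP//B3LYP-D3(BJ)/def2-SVP in the gas phase. The energy of the whole step there is a reaction energy of -32.5 kcal/mol in electronic energy between the separate, relaxed molecules of the two sides at ωB97X-D/def2-SVP//B3LYP-D3(BJ)/def2-SVP in the gas phase. The shift is plain enough: in electronic energy in the gas phase, the change from B3LYP-D3(BJ)/def2-SVP to ωB97X-D/def2-SVP//B3LYP-D3(BJ)/def2-SVP raises the barrier, counted from the separated molecules, by 3.3 kcal/mol.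

That leaves the basis set. Keep the third functional and move to the triple-zeta basis, and the saddle point comes out with a barrier that comes to 17.1 kcal/mol in electronic energy above the separated molecules at ωB97X-D/def2-TZVP//B3LYP-D3(BJ)/def2-SVP in the gas phase. This last level assigns the whole step a reaction energy of -27.8 kcal/mol in electronic energy between the separate, relaxed molecules of the two sides at ωB97X-D/def2-TZVP//B3LYP-D3(BJ)/def2-SVP in the gas phase. Measured once more from where we began, in electronic energy in the gas phase, the change from B3LYP-D3(BJ)/def2-SVP to ωB97X-D/def2-TZVP//B3LYP-D3(BJ)/def2-SVP raises the barrier, counted from the separated molecules, by 6.5 kcal/mol.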